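`C/[N:8]=[N+:5](\C)[N-:4]C.N#CC[CH:3]=[CH2:2]`

The bonds to look for are N8-C2 and N4-C3, and you find their atoms in this reaction: `C/[N:8]=[N+:5](\C)[N-:4]C.N#CC[CH:3]=[CH2:2]>>C[N:8]1[N:5](C)[N:4](C)[C@@H:3](CC#N)[CH2:2]1`. As drawn, from left to right, this step is a 1,3-dipolar cycloaddition of an azimine to an alkene. What do you have on the left? One molecule is `C/[N:8]=[N+:5](\C)[N-:4]C`, a chain of three nitrogens, N8, N5 and N4, with a methyl group on each. N5 carries the formal plus charge and N4 the formal minus charge, and N8 is joined to N5 by a double bond. The other molecule is `[CH2:2]=[CH:3]CC#N`, whose double bond runs between C2 and C3. C2 is a terminal methylene end; C3 bears one hydrogen and the cyanomethyl group. And on the right? You have one neutral molecule, `C[N:8]1[CH2:2][C@H:3](CC#N)[N:4](C)[N:5]1C`, with no formal charges. What is new in it? N8-C2 forms, joining one end of the nitrogen chain to the methylene end, and N4-C3 forms, joining the other end to the carbon with the cyanomethyl group. What is gone? No bond is severed outright: N8-N5 drops to a single bond, and C2-C3 drops to a single bond. The product's ring has five members, three nitrogens in a row and two carbons. C3 is a stereocentre, drawn in one configuration.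

A reaction energy is the difference between the separate, relaxed molecules of the two sides; the comparison is of electronic energies in the gas phase; one set of geometries, optimised at B3LYP-D3(BJ)/def2-SVP, serves both levels. At B3LYP-D3(BJ)/def2-SVP this step's reaction energy is -34.4 kcal/mol; at B3LYP-D3(BJ)/def2-TZVP it is -26.2 kcal/mol; the shift is +8.2 kcal/mol. Among the 232 steps counted for this class, the same change of level shifts the reaction energy by +10.0 kcal/mol in the median, by +8.5 kcal/mol to +11.5 kcal/mol in eight of ten; among those counted, this step lies under that span. As to a further step of the class, its reaction energy at B3LYP-D3(BJ)/def2-SVP plus 10.0 kcal/mol stands for the one at B3LYP-D3(BJ)/def2-TZVP, usually to within 1.5 kcal/mol, as far as that span reaches from the median; the margin tells how well the one level can stand in for the other in this class, not how accurate either is. Worked on this step, -34.4 kcal/mol plus 10.0 kcal/mol makes -24.4 kcal/mol; the value computed at B3LYP-D3(BJ)/def2-TZVP is -26.2 kcal/mol, 1.8 kcal/mol away, outside the margin.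

How often such an estimate holds was counted on some computed cases of the class; for further cases it may hold less often.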